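Look at what sits on the reacting atoms in `O=[N+]([O-])c1ccc([C:7]#[N+:8][CH2-:9])cc1.FC(F)[C:2]#[CH:6]>>O=[N+]([O-])c1ccc([C:7]2=[N:8][CH2:9][C:2](C(F)F)=[CH:6]2)cc1`. C7 carries a benzene ring with a nitro group in the para position, and N8 bears a formal positive charge. C9, the methylene end, bears a formal negative charge. On the other partner, C2 carries the difluoromethyl group, and C6 is the alkyne end with its one hydrogen. What must happen? C7-C6 forms and C9-C2 forms. The product has a five-membered ring. C6-C2 and C7-N8, triple in the reactants, are double in the product.

The step drawn here, read from left to right, is a 1,3-dipolar cycloaddition of a nitrile ylide to an alkyne.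

How high is the climb to the saddle point? Which kind of energy are you quoting when you name that climb, and how far apart do the different kinds lie?

The level is ωB97M-V/def2-TZVP//B3LYP-D3(BJ)/def2-SVP in the gas phase and the energies are given in electronic energy, unless something else is named; a barrier is counted from the separated molecules. Start with the bare electronic energy, where the calculation has a barrier of 4.1 kcal/mol in electronic energy above the separated molecules at ωB97M-V/def2-TZVP//B3LYP-D3(BJ)/def2-SVP in the gas phase. Bring in the zero-point energy and you arrive at a barrier of 4.7 kcal/mol in electronic energy with zero-point energy above the separated molecules at ωB97M-V/def2-TZVP//B3LYP-D3(BJ)/def2-SVP in the gas phase. Going from electronic energy to electronic energy with zero-point energy at B3LYP-D3(BJ)/def2-SVP in the gas phase moves the barrier, counted from the separated molecules, by 0.6 kcal/mol, which counts as about the same.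

What comes next? The enthalpy of activation is the heat taken up at constant pressure in going from the separated molecules to the saddle point. For this step you find a barrier of 4.6 kcal/mol in enthalpy above the separated molecules at ωB97M-V/def2-TZVP//B3LYP-D3(BJ)/def2-SVP in the gas phase. Going from electronic energy to enthalpy at B3LYP-D3(BJ)/def2-SVP in the gas phase moves the barrier, counted from the separated molecules, by 0.5 kcal/mol, which counts as about the same.

And free energy? Here the calculation arrives at a barrier of 16.2 kcal/mol in free energy (harmonic, 1 atm) above the separated molecules at ωB97M-V/def2-TZVP//B3LYP-D3(BJ)/def2-SVP in the gas phase. Going from electronic energy to free energy (harmonic, 1 atm) at B3LYP-D3(BJ)/def2-SVP in the gas phase raises the barrier, counted from the separated molecules, by 12.1 kcal/mol.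

Now take the treatment of the low modes. That choice brings you to a barrier of 17.7 kcal/mol in free energy (low modes after Grimme, 1 atm) above the separated molecules at ωB97M-V/def2-TZVP//B3LYP-D3(BJ)/def2-SVP in the gas phase. Going from electronic energy to free energy (low modes after Grimme, 1 atm) at B3LYP-D3(BJ)/def2-SVP in the gas phase raises the barrier, counted from the separated molecules, by 13.6 kcal/mol.

What does the standard state do? The harmonic treatment gives a barrier of 14.3 kcal/mol in free energy (harmonic, 1 M) above the separated molecules at ωB97M-V/def2-TZVP//B3LYP-D3(BJ)/def2-SVP in the gas phase. The Grimme treatment gives a barrier of 15.8 kcal/mol in free energy (low modes after Grimme, 1 M) above the separated molecules at ωB97M-V/def2-TZVP//B3LYP-D3(BJ)/def2-SVP in the gas phase.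

Where does the step lead? The path has a reaction energy of -98.1 kcal/mol in electronic energy between the minima at the two ends of the path at ωB97M-V/def2-TZVP//B3LYP-D3(BJ)/def2-SVP in the gas phase. The geometry level gives a reaction energy of -93.0 kcal/mol in electronic energy between the minima at the two ends of the path at B3LYP-D3(BJ)/def2-SVP in the gas phase.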